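How high is the barrier of the step `Cl/[CH:2]=[CH:5]\[CH:7]=[CH2:8].FC(F)[CH:9]=[O:1]>>FC(F)[C@H:9]1[C@H:2](Cl)[CH:5]=[CH:7][CH2:8][O:1]1`, and how does that number depend on the kind of energy and on the starting point of the count?

C2 carries the chlorine and is one end of the diene chain C2, C5, C7, C8, whose other end, C8, is a methylene end. C9 is the carbonyl carbon, bonded to O1, and it carries the difluoromethyl group. As drawn, from left to right, this step is a hetero-Diels-Alder reaction of a diene with a heterodienophile. As drawn, C2-C9 and C8-O1 form, and a ring of six atoms closes with O1 in it. C5-C7 rises to a double bond, while C2-C5, C7-C8 and C9-O1 each drop to a single bond.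

The forecaster reasoned that the difluoromethyl group would pull electron density from the carbonyl and lower its accepting orbital, making the aldehyde a better dienophile than a plain aldehyde. The forecaster expected the chlorine on C2 to activate the diene only weakly. One would expect the barrier to sit somewhat above that of a simple unsubstituted aldehyde reaction. The forecaster reasoned that trading a carbonyl pi bond and a carbon-carbon pi bond for two new sigma bonds would release energy. It reasoned that the strong carbonyl pi bond should make that release smaller than in an all-carbon reaction.

Unless something else is named, barriers are counted from the separated molecules and given in electronic energy, in the gas phase, at ωB97M-V/def2-TZVP//B3LYP-D3(BJ)/def2-SVP. The calculation arrives at a barrier of 25.4 kcal/mol in electronic energy above the separated molecules at ωB97M-V/def2-TZVP//B3LYP-D3(BJ)/def2-SVP in the gas phase. The blind forecast of 25.0 kcal/mol for the barrier in electronic energy above the separated molecules at ωB97M-V/def2-TZVP//B3LYP-D3(BJ)/def2-SVP in the gas phase turned out 0.4 kcal/mol too low, which counts as a hit.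

Zero-point energy is the first correction, and it leads to a barrier of 27.4 kcal/mol in electronic energy with zero-point energy above the separated molecules at ωB97M-V/def2-TZVP//B3LYP-D3(BJ)/def2-SVP in the gas phase. The heat taken up at constant pressure in passing from the reactants to the transition state is what the following number measures. Enthalpy comes next, with a barrier of 26.3 kcal/mol in enthalpy above the separated molecules at ωB97M-V/def2-TZVP//B3LYP-D3(BJ)/def2-SVP in the gas phase. Harmonic free energy yields a barrier of 41.3 kcal/mol in free energy (harmonic, 1 atm) above the separated molecules at ωB97M-V/def2-TZVP//B3LYP-D3(BJ)/def2-SVP in the gas phase. The low-mode treatment gives a barrier of 41.6 kcal/mol in free energy (low modes after Grimme, 1 atm) above the separated molecules at ωB97M-V/def2-TZVP//B3LYP-D3(BJ)/def2-SVP in the gas phase. In the molar standard state, the harmonic treatment shows a barrier of 39.4 kcal/mol in free energy (harmonic, 1 M) above the separated molecules at ωB97M-V/def2-TZVP//B3LYP-D3(BJ)/def2-SVP in the gas phase. In that same standard state, the low-mode treatment yields a barrier of 39.7 kcal/mol in free energy (low modes after Grimme, 1 M) above the separated molecules at ωB97M-V/def2-TZVP//B3LYP-D3(BJ)/def2-SVP in the gas phase.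

So far every barrier has been counted from the separated molecules. The two partners can also start from the complex they form, the minimum at the reactant end of the path. From that complex the calculation places a barrier of 24.9 kcal/mol in electronic energy above the complex of the two partners at ωB97M-V/def2-TZVP//B3LYP-D3(BJ)/def2-SVP in the gas phase. Turning to free energy, the same zero yields a barrier of 28.4 kcal/mol in free energy (low modes after Grimme, 1 M) above the complex of the two partners at ωB97M-V/def2-TZVP//B3LYP-D3(BJ)/def2-SVP in the gas phase. Counted from the complex of the two partners the barrier in electronic energy at B3LYP-D3(BJ)/def2-SVP in the gas phase is 2.7 kcal/mol higher than counted from the separated molecules. Keep basis-set superposition in mind: with a double-zeta basis, partners that sit close use each other's basis functions, so the complex and the saddle point both come out a few kcal/mol too low relative to the separated molecules.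

The path ends with a -28.4 kcal/mol reaction energy in electronic energy between the minima at the two ends of the path at B3LYP-D3(BJ)/def2-SVP in the gas phase. The path also shows a -31.2 kcal/mol reaction energy in electronic energy between the minima at the two ends of the path at ωB97M-V/def2-TZVP//B3LYP-D3(BJ)/def2-SVP in the gas phase. The step has a -31.5 kcal/mol reaction energy in electronic energy between the separate, relaxed molecules of the two sides at ωB97M-V/def2-TZVP//B3LYP-D3(BJ)/def2-SVP in the gas phase. The blind forecast of -22.0 kcal/mol for the reaction energy in electronic energy between the separate, relaxed molecules of the two sides at ωB97M-V/def2-TZVP//B3LYP-D3(BJ)/def2-SVP in the gas phase turned out 9.5 kcal/mol too high.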